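Start with the drawing: `CC(C)Oc1cccc[c:6]1[O:8][C:2](C)=[S:3]>>CC(C)Oc1cccc[c:6]1[S:3][C:2](C)=[O:8]`. On the left, C6 is a carbon of a benzene ring and is bonded to O8, and the ring carbon next to C6 carries an isopropoxy group. O8 is joined to C2, which bears a methyl group and is double-bonded to S3. The ring therefore stands on oxygen, and the sulfur is bonded to C2 alone.

What must change to reach the right-hand side? There, C6 carries S3, and O8 is the double-bonded partner of C2. So C6-S3 forms and C6-O8 breaks. O8-C2 rises to a double bond, and C2-S3 drops to a single bond. The methyl group stays on C2, and the isopropoxy group stays on its ring carbon.

The step drawn here, read from left to right, is a 1,3 shift of an aryl group from oxygen to sulfur in O-aryl thiono compounds.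

How high is the saddle point between these two structures? Does that height move with the kind of energy? From where is it counted? And where does the step end?

What follows is electronic energy at ωB97M-V/def2-TZVP on geometries from B3LYP-D3(BJ)/def2-SVP in the gas phase, with each barrier counted from the reactant at its lowest located minimum, wherever nothing else is named. The saddle point stands at a 45.6 kcal/mol barrier in electronic energy above the reactant at its lowest located minimum at ωB97M-V/def2-TZVP//B3LYP-D3(BJ)/def2-SVP in the gas phase.

What happens once the vibrations enter? Zero-point energy is the vibrational energy that a molecule keeps even in its lowest state. With this term, the calculation has a 43.7 kcal/mol barrier in electronic energy with zero-point energy above the reactant at its lowest located minimum at ωB97M-V/def2-TZVP//B3LYP-D3(BJ)/def2-SVP in the gas phase.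

The next kind of energy is enthalpy. Here the saddle point comes out at a 43.8 kcal/mol barrier in enthalpy above the reactant at its lowest located minimum at ωB97M-V/def2-TZVP//B3LYP-D3(BJ)/def2-SVP in the gas phase.

Free energy is the next kind to place. Its harmonic form yields a 43.1 kcal/mol barrier in free energy (harmonic, 1 atm) above the reactant at its lowest located minimum at ωB97M-V/def2-TZVP//B3LYP-D3(BJ)/def2-SVP in the gas phase. The treatment of the low modes brings a 43.4 kcal/mol barrier in free energy (low modes after Grimme, 1 atm) above the reactant at its lowest located minimum at ωB97M-V/def2-TZVP//B3LYP-D3(BJ)/def2-SVP in the gas phase.

What does the standard state do? The harmonic treatment now yields a 43.1 kcal/mol barrier in free energy (harmonic, 1 M) above the reactant at its lowest located minimum at ωB97M-V/def2-TZVP//B3LYP-D3(BJ)/def2-SVP in the gas phase. With the low modes treated as before, the step stands at a 43.4 kcal/mol barrier in free energy (low modes after Grimme, 1 M) above the reactant at its lowest located minimum at ωB97M-V/def2-TZVP//B3LYP-D3(BJ)/def2-SVP in the gas phase.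

From where is the climb counted? One molecule rearranges here, so separated partners do not enter. A second starting point gives a 45.6 kcal/mol barrier in electronic energy above the minimum at the reactant end of the path at ωB97M-V/def2-TZVP//B3LYP-D3(BJ)/def2-SVP in the gas phase.

Where does the step lead? The step shows a -11.7 kcal/mol reaction energy in electronic energy between the minima at the two ends of the path at B3LYP-D3(BJ)/def2-SVP in the gas phase. The step also shows a -12.7 kcal/mol reaction energy in electronic energy between the minima at the two ends of the path at ωB97M-V/def2-TZVP//B3LYP-D3(BJ)/def2-SVP in the gas phase.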